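`N[CH2:4][CH:7]=O`

What is the barrier of this step in two kinds of calculation, where does the step stand among its class, and what is to be allowed for on a next step of that class? The structures carry an amino group on C4 and a carbonyl oxygen on C7: `N[CH2:4][CH:7]=O>>N[CH:4]=[C:7]=O.[H][H]`. The steps of its class are taken from two public data sets and computed anew: those in which the same pattern of bonds between the same elements forms, breaks and changes in order.

The reactant is aminoacetaldehyde, a chain of two carbons with the nitrogen on one carbon and the oxygen on the other. C4 is a methylene carbon: it bears the amino group, the hydrogen H4, one hydrogen without a label, and C7. C7 is the aldehyde carbon: it bears the hydrogen H7, the oxygen by a double bond, and C4. Nothing else stands on either carbon. No atom in any of the three species carries a formal charge as drawn. The amino nitrogen keeps both of its hydrogens, and the oxygen stays on C7, so neither of these groups has a bond that changes in the step. The two carbons are neighbours, and each gives up one hydrogen.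

Two bonds break in this step, C4-H4 and C7-H7. One bond forms, H7-H4, and it makes a molecule of dihydrogen that is bonded to neither carbon. C4-C7 rises to a double bond. The organic product is aminoketene: C4 now bears the amino group, one hydrogen and the double bond to C7, and C7 bears double bonds to C4 and to the oxygen. At the saddle point the reacting atoms C4, C7, H7 and H4 form a ring of four atoms.

Gas phase, electronic energies, barriers from the minimum at the reactant end of the path; the geometries come from B3LYP-D3(BJ)/def2-SVP. -0.3 kcal/mol: by so much this step's barrier moves from B3LYP/def2-SVP, 77.2 kcal/mol, to B3LYP-D3(BJ)/def2-SVP, 76.9 kcal/mol. The 89 steps of its class computed alike show -0.6 kcal/mol in the median for that change, eight of ten between -1.2 kcal/mol and -0.2 kcal/mol: this step lies inside that span. Add the class's median to a barrier at B3LYP/def2-SVP: in eight of ten or more of these steps the sum lay within 0.6 kcal/mol of the barrier at B3LYP-D3(BJ)/def2-SVP; on a next step of the class allow for as much. For this step the sum is 76.6 kcal/mol and the barrier at B3LYP-D3(BJ)/def2-SVP 76.9 kcal/mol: 0.3 kcal/mol apart, within the allowance; without the median added the miss is 0.3 kcal/mol; this step is itself among the 89 steps counted.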